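On the enol `O[CH:3]=[CH2:1]`, a hydroxyl group sits on C3, and C1, the other end of the carbon-carbon double bond, is a methylene end. In the second molecule, `[H]/N=N\[CH:5]=O`, C5 is a formyl carbon: it bears H5, a doubly bonded oxygen and one nitrogen of a nitrogen-nitrogen double bond, whose other nitrogen carries a hydrogen. The reaction as drawn is `O[CH:3]=[CH2:1].[H]/N=N\[CH:5]=O>>[H]/N=N\[C:5](=O)[CH2:1][CH2:3]O`. In this step a carbon-carbon bond forms, a carbon-hydrogen bond forms, a carbon-hydrogen bond breaks and a carbon-carbon double bond becomes a single bond; the steps of its class, steps that start from two molecules, taken from a public data set and computed anew, all share this pattern of bonds between the same elements. In the steps of one class the same bonds change and the same ones share an atom; the members have at most 10 non-hydrogen atoms. Across the arrow, H5 passes from C5 to the hydroxyl-bearing end of the double bond: C5-H5 breaks and C3-H5 forms. C5 attaches to the methylene end of that bond in the same step: C1-C5 forms, and C3-C1 drops to a single bond. At the transition state the reacting atoms C1, C3, H5 and C5 form a ring of four atoms, with H5 as the ring member between C3 and C5. In the product `[H]/N=N\[C:5](=O)[CH2:1][CH2:3]O`, C5 bears C1 in place of H5, and C1 and C3 make up a hydroxyethyl chain on that carbonyl carbon, with the former H5 now on C3. The geometries come from B3LYP-D3(BJ)/def2-SVP; the barriers, electronic energies in the gas phase, count from the separated molecules. 40.7 kcal/mol at M06-2X/def2-TZVP, 40.8 kcal/mol at ωB97M-V/def2-TZVP: this step's barrier moves by +0.1 kcal/mol between the two. The 86 steps of its class computed alike show -0.3 kcal/mol in the median for that change, eight of ten between -1.8 kcal/mol and +0.8 kcal/mol: this step lies inside that span. In the median the class hardly moves, by -0.3 kcal/mol: what matters is the allowance; what carries over to a next step computed alike is the barrier at M06-2X/def2-TZVP plus the class's median, with an allowance of 1.5 kcal/mol, as an estimate of the barrier at ωB97M-V/def2-TZVP: the sum lay that near in eight of ten or more of the steps counted. 0.1 kcal/mol is this step's miss with nothing added, 0.4 kcal/mol its miss with the median added (40.7 kcal/mol gives 40.4 kcal/mol, against 40.8 kcal/mol at ωB97M-V/def2-TZVP); the second is within the allowance; on this step the median added makes the miss larger, not smaller. This step is one of the 86 steps counted.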